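Two schemes to read: `C[Si](C)(C)O[C:3]1=[C:5](C#N)[C@@H:7]2O[C@H:9]1[CH:2]=[CH:6]2>>C[Si](C)(C)O[C:3]#[C:5]C#N.o1[cH:7][cH:6][cH:2][cH:9]1` and `COc1ccccc1[C:3]1=[C:5](C#N)[C@H:7]2O[C@@H:9]1[CH:2]=[CH:6]2>>COc1ccccc1[C:3]#[C:5]C#N.o1[cH:7][cH:6][cH:2][cH:9]1`. The pair shown is made of two reactions of a single class: each time, from left to right as drawn, a retro-Diels-Alder loss of an alkyne from a 7-oxanorbornadiene to a furan.

One group separates the two structures: C3 bears a trimethylsiloxy group in the trimethylsiloxy member and a 2-methoxyphenyl group in the 2-methoxyphenyl member. On the left-hand side of each reaction stands a single bicyclic molecule. Its oxygen bridges C7 and C9, C3 and C5 share a double bond, C2 and C6 share another, and C5 bears a cyano group. On the right-hand side stand two molecules: furan, which holds C7, C6, C2, C9 and the bridging oxygen, and an alkyne with C3 and C5 as its triple-bonded carbons and the cyano group on C5. The same bonds change in both members. C7-C5 and C9-C3 break, and no new bond joins a pair of atoms that was unbonded on the left. C7-C6 rises to a double bond, C2-C9 rises to a double bond, and C6-C2 drops to a single bond. C3-C5, double on the left, is triple on the right. The changed group sits directly on C3, an atom whose bonds change, on both sides: on a carbon of the ring double bond at the left, on an end of the alkyne at the right. In the trimethylsiloxy member an oxygen is the atom attached to C3, and the silicon with its three methyl groups stands on that oxygen. In the 2-methoxyphenyl member a benzene ring carbon is attached to C3, and the methoxy group stands on the next ring carbon.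

Either member's reaction energy is a difference between the separate, relaxed molecules of the two sides: right-hand side less left-hand side; only the level changes; the reaction energies stay electronic and in the gas phase; reactants and products keep the structures optimised at B3LYP-D3(BJ)/def2-SVP, at whichever level their energy is computed; a difference of 1.0 kcal/mol or less is too close to call; above that, the lower reaction energy is the more negative or less positive one. At B3LYP-D3(BJ)/def2-SVP, 18.7 kcal/mol is computed as the reaction energy of the trimethylsiloxy member, 13.8 kcal/mol as that of the 2-methoxyphenyl member; the 2-methoxyphenyl member's reaction energy is the lower of the two, by 4.9 kcal/mol. For the reaction energy at ωB97M-V/def2-TZVP the calculation returns 23.0 kcal/mol for the trimethylsiloxy member and 18.0 kcal/mol for the 2-methoxyphenyl member; the difference comes to 5.0 kcal/mol, and the lower value belongs to the 2-methoxyphenyl member. Run the 2-methoxyphenyl member's reaction forwards and the trimethylsiloxy member's backwards, on paper: the energy of that exchange is the 2-methoxyphenyl member's reaction energy less the trimethylsiloxy member's. As the level changes, the trimethylsiloxy member's reaction energy shifts by +4.3 kcal/mol, the 2-methoxyphenyl member's by +4.2 kcal/mol; the difference was -4.9 kcal/mol and becomes -5.0 kcal/mol: a change of 0.1 kcal/mol. The count for this class covers 202 pairs built from 157 reactions: a pair's difference changes by a median of 0.4 kcal/mol, against 1.8 kcal/mol for a reaction energy alone, both as sizes; in eight pairs out of ten the change is 1.2 kcal/mol or less; a lower member is named at B3LYP-D3(BJ)/def2-SVP in 108 pairs; at ωB97M-V/def2-TZVP that member stays lower in 98, gives way in none, and the call is too close in 10; the pairs counted for the class include this pair. On a further pair from this class, the difference at B3LYP-D3(BJ)/def2-SVP is kept as the estimate at ωB97M-V/def2-TZVP, with 1.2 kcal/mol either way covering eight cases out of ten; in 98 of the 108 ranked pairs the lower member stays the same; one reaction energy alone shifts by 1.8 kcal/mol in the median, at least double the 0.4 kcal/mol of a difference; agreement between the two settings is counted; the accuracy of either level is a separate matter. For this pair the rule is off by 0.1 kcal/mol, a miss within the 1.2 kcal/mol that covers eight pairs in ten; and the 2-methoxyphenyl member keeps the lower reaction energy from B3LYP-D3(BJ)/def2-SVP to ωB97M-V/def2-TZVP.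

How often such an estimate holds was counted on some computed cases of the class; for further cases it may hold less often.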